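`C=C1[C-:3](O)[C:8](=[CH2:2])[NH+:9]1C`

How far does the barrier of this ring opening depend on the kind of calculation, and what do I allow for on a next step like it?

Start with what the drawing puts at the reacting atoms, a hydroxyl group on C3 and the methylene end C2 on C8: `C=C1[C-:3](O)[C:8](=[CH2:2])[NH+:9]1C>>C=C([C:3](O)=[C:8]=[CH2:2])[NH:9]C`. The steps of one class all share one pattern of changing bonds between the same elements; in this step a carbon-nitrogen bond breaks and a carbon-carbon single bond becomes a double bond; the members are steps that start from one molecule, taken from a public data set and computed anew. For the class it counts which bonds change and which of them share an atom, nothing else in the molecule; no member has more than 10 non-hydrogen atoms.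

The reactant is a four-membered ring with two methylene groups standing outside it. Going round it, an unlabelled carbon bearing one of these methylene groups is joined to C3, C3 to C8, C8 to N9, and N9 back to the unlabelled carbon. C3 carries the formal negative charge beside its hydroxyl group. N9 carries the formal positive charge, a hydrogen and a methyl group. C8 is bonded to both charged atoms and holds the double bond to C2. In the step, N9-C8 breaks and the ring opens, while C3-C8 rises to a double bond. The product `[CH2:2]=[C:8]=[C:3](O)C(=C)[NH:9]C` is an open chain with both formal charges gone: C8 now bears two double bonds, one to C3 and one to C2, and N9 is a neutral amine nitrogen bonded to the unlabelled carbon, its hydrogen and its methyl group.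

Counted from the minimum at the reactant end of the path: electronic energies, gas phase, geometries from B3LYP-D3(BJ)/def2-SVP throughout. 8.0 kcal/mol at B3LYP-D3(BJ)/def2-SVP, 10.2 kcal/mol at ωB97M-V/def2-TZVP: this step's barrier moves by +2.2 kcal/mol between the two. Of its class 87 steps are computed alike: for them that move has a median of +2.2 kcal/mol, and eight of ten lie between +0.6 kcal/mol and +4.3 kcal/mol: this step lies inside that span. In eight of ten or more of these steps the class's median, added to the barrier at B3LYP-D3(BJ)/def2-SVP, gave the barrier at ωB97M-V/def2-TZVP to within 2.1 kcal/mol: on a next step of the class computed alike allow for that much. This step's own barriers, 8.0 kcal/mol at B3LYP-D3(BJ)/def2-SVP and 10.2 kcal/mol at ωB97M-V/def2-TZVP, differ by 2.2 kcal/mol; the class's median added gives a sum of 10.2 kcal/mol, 0.0 kcal/mol away: within the allowance. This step is itself among the 87 steps counted.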